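`O=[C:1]1[CH2:4]/[C:5](=C\c2ccncc2)[O:6]1`

The bonds to be broken are C4-C5 and C1-O6, and the reaction as drawn is `O=[C:1]1[CH2:4]/[C:5](=C\c2ccncc2)[O:6]1>>O=[C:1]=[CH2:4].C(c1ccncc1)=[C:5]=[O:6]`. The step drawn here, read from left to right, is a [2+2] cycloreversion of a 4-alkylidene beta-lactone to two ketenes.

The starting material `O=[C:1]1[CH2:4]/[C:5](=C\c2ccncc2)[O:6]1` is a lactone with a four-membered ring. Its ring atoms are C1, C4, C5 and O6. C1 is the carbonyl carbon of the lactone: it carries a double-bonded oxygen outside the ring and is bonded to C4 and O6. C4 is a methylene carbon between C1 and C5. C5 carries O6 and, outside the ring, a double bond to a carbon that has one hydrogen and a pyridine ring, attached at the position across from the ring nitrogen. O6 is the ring oxygen, bonded to C1 and C5 with nothing else on it.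

The product side holds two separate molecules. One is the parent ketene `[CH2:4]=[C:1]=O`, made up of C1, C4 and the carbonyl oxygen. The other is the pyridyl ketene `[O:6]=[C:5]=Cc1ccncc1`, made up of C5, O6 and the carbon with the pyridine ring. No new bond joins atoms that were unbonded in the lactone. C4-C1 rises to a double bond. O6-C5 rises to a double bond.

Reaction energies are differences between the separate, relaxed molecules of the two sides; only the level of the energy changes: the geometries are those of B3LYP-D3(BJ)/def2-SVP; the comparison is of electronic energies in the gas phase. The reaction energy of this step is 23.5 kcal/mol at B3LYP/def2-SVP, 27.2 kcal/mol at B3LYP-D3(BJ)/def2-SVP; the shift is +3.7 kcal/mol. Within the class, over 54 counted steps, the shift has a median of +3.9 kcal/mol, eight of ten from +3.2 kcal/mol to +5.5 kcal/mol; this step is among those counted and lies inside that span. Given a further step of the class, the class's rule gives its reaction energy at B3LYP-D3(BJ)/def2-SVP as the one at B3LYP/def2-SVP plus 3.9 kcal/mol, with a margin of 1.6 kcal/mol (how far the span above reaches from its median); it is the shift's spread that the margin measures: how near either level comes to the true value is another matter. On this step: 23.5 kcal/mol plus 3.9 kcal/mol gives 27.4 kcal/mol, against 27.2 kcal/mol at B3LYP-D3(BJ)/def2-SVP, a gap of 0.2 kcal/mol, inside the margin.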